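`C[SiH:8](C)[O:7]/[CH:1]=[CH:5]\[CH:9]=[N:3]\c1cccnc1`

Start with the reactant as drawn. O7 carries a silicon atom, Si8, with two methyl groups and one hydrogen on it. On its other side O7 is bonded to C1, C1 is double-bonded to C5, C5 is joined to C9, and C9 is double-bonded to N3. N3 carries a pyridine ring, joined through a ring carbon.

As drawn, the reaction is `C[SiH:8](C)[O:7]/[CH:1]=[CH:5]\[CH:9]=[N:3]\c1cccnc1>>C[SiH:8](C)[N:3](c1cccnc1)/[CH:9]=[CH:5]\[CH:1]=[O:7]`. The N3-Si8 bond forms and the O7-Si8 bond breaks. C9-C5 and C1-O7 each rise to a double bond, while N3-C9 and C5-C1 each drop to a single bond.

As drawn, from left to right, this step is a 1,5-shift of a silyl group from oxygen to nitrogen.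

The forecaster reasoned that the chain as drawn would already bring the nitrogen lone pair within reach of silicon. It thought that no costly isomerization would be needed. The forecaster pictured a five-coordinate silicon with O7 and N3 in the apical positions. The forecaster expected the pyridine ring to dampen the pull of the nitrogen toward silicon, and it reasoned that this would add to the climb. For the energy of the product, the forecaster argued that a strong silicon-oxygen bond and an imine would be traded for a weaker silicon-nitrogen bond and a conjugated carbonyl. It judged that the carbonyl would roughly make up for the loss on silicon. The forecaster concluded that the product would lie above the reactant.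

For the numbers, what follows is electronic energy at ωB97M-V/def2-TZVP on geometries from B3LYP-D3(BJ)/def2-SVP in the gas phase wherever nothing else is named, with each barrier counted from the reactant at its lowest located minimum. The calculation gives a 7.2 kcal/mol barrier in electronic energy above the reactant at its lowest located minimum at ωB97M-V/def2-TZVP//B3LYP-D3(BJ)/def2-SVP in the gas phase. On the height of the climb, the blind forecast of 22.0 kcal/mol for the barrier in electronic energy above the reactant at its lowest located minimum at ωB97M-V/def2-TZVP//B3LYP-D3(BJ)/def2-SVP in the gas phase came out 14.8 kcal/mol too high.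

Now the kinds of energy, one at a time. Next comes a 7.5 kcal/mol barrier in electronic energy with zero-point energy above the reactant at its lowest located minimum at ωB97M-V/def2-TZVP//B3LYP-D3(BJ)/def2-SVP in the gas phase. The thermal correction then gives a 6.8 kcal/mol barrier in enthalpy above the reactant at its lowest located minimum at ωB97M-V/def2-TZVP//B3LYP-D3(BJ)/def2-SVP in the gas phase.

The free energy of activation is the gap in Gibbs free energy between the reactant and the saddle point, with thermal and entropy terms counted in.

The computed value is an 8.5 kcal/mol barrier in free energy (harmonic, 1 atm) above the reactant at its lowest located minimum at ωB97M-V/def2-TZVP//B3LYP-D3(BJ)/def2-SVP in the gas phase. Going from electronic energy to free energy (harmonic, 1 atm) at B3LYP-D3(BJ)/def2-SVP in the gas phase raises the barrier, counted from the reactant at its lowest located minimum, by 1.3 kcal/mol. The treatment of low modes gives an 8.4 kcal/mol barrier in free energy (low modes after Grimme, 1 atm) above the reactant at its lowest located minimum at ωB97M-V/def2-TZVP//B3LYP-D3(BJ)/def2-SVP in the gas phase. The change of standard state gives an 8.5 kcal/mol barrier in free energy (harmonic, 1 M) above the reactant at its lowest located minimum at ωB97M-V/def2-TZVP//B3LYP-D3(BJ)/def2-SVP in the gas phase. The last entry of this kind is an 8.4 kcal/mol barrier in free energy (low modes after Grimme, 1 M) above the reactant at its lowest located minimum at ωB97M-V/def2-TZVP//B3LYP-D3(BJ)/def2-SVP in the gas phase.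

Across other levels, the barrier in electronic energy above the reactant at its lowest located minimum in the gas phase, always with the saddle point and the minima on both sides as optimised at B3LYP-D3(BJ)/def2-SVP, comes to 7.9 kcal/mol at B3LYP-D3(BJ)/def2-SVP, 7.7 kcal/mol at B3LYP-D3(BJ)/6-31G(d), 7.7 kcal/mol at M06-2X/6-31G(d), 6.8 kcal/mol at PBE0-D3(BJ)/def2-TZVP and 7.2 kcal/mol at ωB97M-V/def2-TZVP. Take the level of the geometries as the yardstick for each of them. In electronic energy in the gas phase, the change from B3LYP-D3(BJ)/def2-SVP to B3LYP-D3(BJ)/6-31G(d)//B3LYP-D3(BJ)/def2-SVP moves the barrier, counted from the reactant at its lowest located minimum, by 0.2 kcal/mol, which counts as about the same. In electronic energy in the gas phase, the change from B3LYP-D3(BJ)/def2-SVP to M06-2X/6-31G(d)//B3LYP-D3(BJ)/def2-SVP moves the barrier, counted from the reactant at its lowest located minimum, by 0.2 kcal/mol, which counts as about the same. In electronic energy in the gas phase, the change from B3LYP-D3(BJ)/def2-SVP to PBE0-D3(BJ)/def2-TZVP//B3LYP-D3(BJ)/def2-SVP lowers the barrier, counted from the reactant at its lowest located minimum, by 1.1 kcal/mol.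

That leaves the place where the step leads. The step ends with a 2.6 kcal/mol reaction energy in electronic energy between the minima at the two ends of the path at ωB97M-V/def2-TZVP//B3LYP-D3(BJ)/def2-SVP in the gas phase. The calculation also has a 2.9 kcal/mol reaction energy in electronic energy between the minima at the two ends of the path at B3LYP-D3(BJ)/def2-SVP in the gas phase. The last figure is a 2.6 kcal/mol reaction energy in electronic energy between the separate, relaxed molecules of the two sides at ωB97M-V/def2-TZVP//B3LYP-D3(BJ)/def2-SVP in the gas phase. The blind forecast of 4.0 kcal/mol for the reaction energy in electronic energy between the separate, relaxed molecules of the two sides at ωB97M-V/def2-TZVP//B3LYP-D3(BJ)/def2-SVP in the gas phase came out 1.4 kcal/mol too high, which counts as a hit.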